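`CO[C:8]1=[CH:6][C@H:7](OC(C)=O)[C:4]1=O`

Let me start with the ring, atom by atom. The ring has four atoms. They are C4, C7, C6 and C8. C4 carries the ketone oxygen, so it is the carbonyl carbon of the ring. C8 is bonded to C4 and carries a methoxy group. C6 has one hydrogen and shares the ring double bond with C8. C7 has one hydrogen and an acetoxy group, and it is the stereocentre. C7 is also bonded to C4, so the carbonyl carbon stands between the methoxy-bearing carbon and the acetoxy-bearing carbon.

Now I write the step down: `CO[C:8]1=[CH:6][C@H:7](OC(C)=O)[C:4]1=O>>CO[C:8](/[CH:6]=[CH:7]/OC(C)=O)=[C:4]=O`.

I read the right side the same way. There is no ring left. C4 keeps its oxygen and is double-bonded to C8. C8 keeps the methoxy group. C7 keeps the acetoxy group and its hydrogen, and it is double-bonded to C6. The atoms are the same on both sides, so this is one molecule changing its bonds.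

The list of changes is clear. C4-C7 breaks. C4-C8 rises to a double bond. C6-C7 rises to a double bond. C8-C6 drops to a single bond. That one broken bond is what opens the ring.

As drawn, from left to right, this step is an electrocyclic ring opening of a cyclobutenone to a vinylketene.

Now the open questions. Where on the path does the transition state lie? How high is it? How many stages does the path have? And how does the product end stand in energy against the reactant end? I will walk the path from the reactant end and take each question as I reach it.

I need my terms fixed, so I fix them now: energies are given in electronic energy at B3LYP-D3(BJ)/def2-SVP in the gas phase, unless something else is named, and a barrier is counted from the minimum at the reactant end of the path. For the bonds, the bond orders are of Wiberg's kind, in the IAO basis.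

The bond to watch is the ring bond that breaks. I look at C4-C7 and at the energy: 25% into the stretch of the path in which the bonds change, the electronic energy at B3LYP-D3(BJ)/def2-SVP in the gas phase stands at 14.6 kcal/mol above the minimum at the reactant end of the path; C4-C7 is 1.77 Å long (bond order 0.76).

Next, the shape of the whole path. How many stages are there? The path has a single stage.

Now I go to the saddle point. Where does it lie? The transition state lies at 62% of the stretch of the path in which the bonds change. And where on the path is C4-C7 midway through its change? C4-C7 reaches half of its change at 55% of that stretch. I set the saddle point against the bond changes. Judged by how far the bond changes have come, the transition state is late.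

How high is the saddle point? The climb comes out as a barrier of 26.5 kcal/mol in electronic energy above the minimum at the reactant end of the path at B3LYP-D3(BJ)/def2-SVP in the gas phase, and the same saddle point comes out as a barrier of 31.0 kcal/mol in electronic energy above the minimum at the reactant end of the path at ωB97M-V/def2-TZVP//B3LYP-D3(BJ)/def2-SVP in the gas phase.

Now I step over the saddle point. I stay with the ring bond C4-C7: 99% into the stretch of the path in which the bonds change, the electronic energy at B3LYP-D3(BJ)/def2-SVP in the gas phase stands at 19.0 kcal/mol above the minimum at the reactant end of the path; C4-C7 is 2.57 Å long (bond order 0.10).

At 99% of that stretch the path is not yet at its end: the energy there lies 7.6 kcal/mol above the minimum at the product end of the path. The calculation ends the path with a reaction energy of 11.4 kcal/mol in electronic energy between the minima at the two ends of the path at B3LYP-D3(BJ)/def2-SVP in the gas phase.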